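Notes to self, for rereading later. The forecaster could see the structures, the bonds that change, the level, the medium and what was being asked; it could see no number from the calculation. So start where it started, with the drawing.

The step as drawn: `C[C@@H:8]1[CH:6]=[C:3](Oc2ccccc2)[CH2:2][C:9](=O)[O:4]1>>C/[CH:8]=[CH:6]\[C:3](Oc1ccccc1)=[CH2:2].O=[C:9]=[O:4]`.

As drawn, from left to right, this step is a retro-hetero-Diels-Alder loss of carbon dioxide from a 3,6-dihydro-2-pyranone to a diene.

Reading the drawing atom by atom: the reactant has a six-membered ring with the ester group built into it. C9 carries the carbonyl oxygen and is bonded to O4 in the ring. A phenoxy group stands on C3 and a methyl group on C8. The ring double bond joins C3 and C6. Two bonds break, C2-C9 and C8-O4. On the product side, C2-C3 rises to a double bond and C6-C8 rises to a double bond. C3-C6 drops to a single bond. O4-C9 rises to a double bond as the carbon dioxide leaves.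

Now the forecaster's line of thought, kept short. The forecaster pictured one concerted pericyclic event with all of these changes in a single cyclic transition state. The forecaster thought the phenoxy group on C3 would stabilize the new C2-C3 double bond as C2-C9 stretched. The forecaster reasoned that C8-O4 cleavage would put some cationic character on C8 and that the methyl group would donate into it. The forecaster concluded that these effects would carry C8-O4 somewhat beyond C2-C9. Both bonds were expected to be stretched at the transition state and still short of severed, with C8-O4 the longer of the two. The forecaster expected a strongly exergonic step, because a gas would leave and a conjugated diene would form. The forecaster judged the transition state central, with both bonds roughly equally on their way and the new pi bonds only partly formed. The forecaster inferred its barrier from thermal decarboxylations of similar unsaturated lactones.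

Now the calculation, geometry first, energies at the end. It locates the transition state with a single imaginary frequency of 372i cm-1.

Take the carbon-carbon bond of the ring. The path starts with C2-C9 at 1.52 Å at the reactant end of the path. Then comes C2-C9 at 1.68 Å at the transition state. The forecast of 2.15 Å for C2-C9 came out 0.47 Å too long.

Same exercise for the carbon-oxygen bond of the ring. The path starts with C8-O4 at 1.44 Å at the reactant end of the path. Then comes C8-O4 at 2.27 Å at the transition state. As for this distance, the forecast of 2.25 Å for C8-O4 came out 0.02 Å too short, which counts as a hit.

Lengths alone leave open how far each bond has come, so bond orders next. The charges are IAO charges and the bond orders are of Wiberg's kind, in the IAO basis, at B3LYP-D3(BJ)/def2-SVP. The saddle point has a C2-C9 bond order of 0.72 at the transition state, next to a C8-O4 bond order of 0.22. Around the remaining ring bonds the calculation has a C2-C3 bond order of 1.16, a C6-C8 bond order of 1.49 and a C3-C6 bond order of 1.35. In the leaving carbon dioxide unit there is an O4-C9 bond order of 1.49.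

The imaginary mode tells its part of the story: C2-C9 makes up 25% of the stretching of the two breaking bonds in the imaginary mode, and C8-O4 makes up 75% of the stretching of the two breaking bonds in the imaginary mode. Now progress: C2-C9 has made 25% of its change in bond order at the transition state, and C8-O4 has made 75% of its change in bond order. That is more uneven than the forecaster's guess that both bonds would be roughly equally on their way. Along the path the bonds change in one stage. On average the two breaking bonds stand at 50% of their change in bond order at the transition state, with a synchronicity of 0.50 at the transition state. The blind forecast that the transition state would be central holds: the transition state is central.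

Energies, the part I saved for the end. Unless something else is named, an energy here is a free energy (low modes after Grimme, 1 M) at ωB97M-V/def2-TZVP on geometries from B3LYP-D3(BJ)/def2-SVP in the gas phase, and a barrier is counted from the minimum at the reactant end of the path. For the step as a whole the calculation has a reaction energy in free energy (low modes after Grimme, 1 M) between the minima at the two ends of the path at ωB97M-V/def2-TZVP//B3LYP-D3(BJ)/def2-SVP in the gas phase that comes to -3.6 kcal/mol. The climb to the saddle point comes with a barrier in free energy (low modes after Grimme, 1 M) above the minimum at the reactant end of the path at ωB97M-V/def2-TZVP//B3LYP-D3(BJ)/def2-SVP in the gas phase that comes to 39.1 kcal/mol. The blind forecast of 31.0 kcal/mol for the barrier in free energy (low modes after Grimme, 1 M) above the minimum at the reactant end of the path at ωB97M-V/def2-TZVP//B3LYP-D3(BJ)/def2-SVP in the gas phase came out 8.1 kcal/mol too low.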